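In `COC(=O)[CH:2]=[N+:3]=[N-:1].CN(C)[CH:6]=[CH2:5]>>COC(=O)[C@H:2]1[N:3]=[N:1][CH2:5][C@@H:6]1N(C)C`, a methyl ester group sits on C2, which also carries one hydrogen and is double-bonded to N3. N3 is the middle atom of the diazo unit, drawn with a positive formal charge, and N1 is its terminal nitrogen, drawn with a negative one. In the other molecule a dimethylamino group sits on C6, which also carries one hydrogen. C6 is double-bonded to C5, a methylene end with no other group on it.

As drawn, from left to right, this step is a 1,3-dipolar cycloaddition of a diazo compound to an alkene.

Which atoms of the two molecules meet? The chain C2, N3, N1 has C2 and N1 as its ends, and the double bond has C6 and C5 as its ends. The product joins these ends pairwise: C2-C6 forms, and N1-C5 forms. The ester-bearing carbon is thus tied to the amine-bearing carbon, and the terminal nitrogen to the methylene end.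

What becomes of the bonds already present? C2-N3 drops to a single bond, and C6-C5 drops to a single bond. No bond inside the ester group or the dimethylamino group changes.

What is new in the product? It holds a five-membered ring of C2, N3, N1, C5 and C6. N3 and N1 are drawn in this ring joined by a double bond, and neither carries a formal charge. C2 and C6 each keep their group and their hydrogen, and both are drawn as stereocentres.

Gas phase, electronic energies, barriers from the separated molecules; the geometries come from B3LYP-D3(BJ)/def2-SVP.

From M06-2X/def2-TZVP to ωB97M-V/def2-TZVP this step's barrier goes from 23.0 kcal/mol to 21.6 kcal/mol: by -1.4 kcal/mol. Of its class 633 steps are computed alike: for them that move has a median of -1.5 kcal/mol, and eight of ten lie between -2.0 kcal/mol and -0.9 kcal/mol: this step lies inside that span. Add the class's median to a barrier at M06-2X/def2-TZVP: in eight of ten or more of these steps the sum lay within 0.6 kcal/mol of the barrier at ωB97M-V/def2-TZVP; on a next step of the class allow for as much. For this step the sum is 21.5 kcal/mol and the barrier at ωB97M-V/def2-TZVP 21.6 kcal/mol: 0.1 kcal/mol apart, within the allowance.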